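`C[CH2:6][C:5](=O)/[C:1](N)=[CH:8]/N`

Two bonds have to be made in this step, C6-C1 and C5-C8, and one has to be given up, C6-C5. The starting molecule `C[CH2:6][C:5](=O)/[C:1](N)=[CH:8]/N` is an open chain. Its carbonyl carbon C5 carries the methylene carbon C6 of an ethyl group on one side and the alkene carbon C1 on the other. C1 bears an amino group and is doubly bonded to C8, which bears a hydrogen and a second amino group. In the product `C[CH2:6][C@:1]1(N)[C:5](=O)[C@H:8]1N` the ethyl group stands on C1, and C5 is bonded to both C1 and C8, so these three carbons make up a three-membered ring that keeps the carbonyl oxygen on C5. C1-C8 drops to a single bond. Read as a whole, `C[CH2:6][C:5](=O)/[C:1](N)=[CH:8]/N>>C[CH2:6][C@:1]1(N)[C:5](=O)[C@H:8]1N` is a shift of the ethyl group from the carbonyl carbon to its neighbour, joined in the same step to the closure of a ring. At the saddle point the reacting atoms C6, C5, C1 and C8 form a ring of four atoms.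

The saddle point and the minima on both sides of it were optimised at B3LYP-D3(BJ)/def2-SVP, and every other level enters as a single point on those structures. How high is the barrier of such a rearrangement? How much of the number belongs to the level at which it is evaluated? What is the reaction energy at each of these levels? One convention comes before the energies: unless something else is named, an energy here is an electronic energy at B3LYP-D3(BJ)/def2-SVP in the gas phase, and a barrier is counted from the minimum at the reactant end of the path.

For the climb from the open chain to the saddle point, keeping the structures of the saddle point and of the minima on both sides as B3LYP-D3(BJ)/def2-SVP gave them, the barrier in electronic energy above the minimum at the reactant end of the path in the gas phase is 93.3 kcal/mol at B3LYP-D3(BJ)/def2-SVP, 93.3 kcal/mol at B3LYP/def2-SVP, 89.7 kcal/mol at M06-2X/def2-TZVP and 90.5 kcal/mol at ωB97M-V/def2-TZVP.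

The other quantity is the energy between the two ends of the path. At the geometry's own level the ring closure comes with a 46.2 kcal/mol reaction energy in electronic energy between the minima at the two ends of the path at B3LYP-D3(BJ)/def2-SVP in the gas phase. Leaving out the dispersion term gives a 46.5 kcal/mol reaction energy in electronic energy between the minima at the two ends of the path at B3LYP/def2-SVP//B3LYP-D3(BJ)/def2-SVP in the gas phase. The next level in the series yields a 43.4 kcal/mol reaction energy in electronic energy between the minima at the two ends of the path at M06-2X/def2-TZVP//B3LYP-D3(BJ)/def2-SVP in the gas phase. The remaining level assigns the step a 42.5 kcal/mol reaction energy in electronic energy between the minima at the two ends of the path at ωB97M-V/def2-TZVP//B3LYP-D3(BJ)/def2-SVP in the gas phase.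

The shifts of the barrier against the geometry's own level are taken in the same order of levels. As for the dispersion term, at B3LYP-D3(BJ)/def2-SVP, in electronic energy, the D3(BJ) dispersion term moves the barrier, counted from the minimum at the reactant end of the path, by 0.0 kcal/mol, which counts as about the same. For the next level, in electronic energy in the gas phase, the change from B3LYP-D3(BJ)/def2-SVP to M06-2X/def2-TZVP//B3LYP-D3(BJ)/def2-SVP lowers the barrier, counted from the minimum at the reactant end of the path, by 3.6 kcal/mol. For the remaining level, in electronic energy in the gas phase, the change from B3LYP-D3(BJ)/def2-SVP to ωB97M-V/def2-TZVP//B3LYP-D3(BJ)/def2-SVP lowers the barrier, counted from the minimum at the reactant end of the path, by 2.8 kcal/mol.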